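A: Take this step: `c1([C@@H]2CC(C)=NN2C(C[N:8](CC=C)CC=C)=O)cc(Br)ccc1O.CNC([CH2:2][Cl:1])=O>>c1c(Br)cc([C@H]2N(N=C(C2)C)C(=O)C[N+:8](CC=C)([CH2:2]C(=O)NC)CC=C)c(c1)O.[Cl-:1]`.

B: What was the forecaster's first thought on seeing those structures?

A: The forecaster reasoned that the neutral nitrogen N8 would attack C2 from the back and expel chloride. It pictured an ammonium and chloride pair as the result.

B: And what would that separation of charge do to the barrier?

A: The forecaster argued that the pair would have to stabilise its charge within itself. That should push the barrier up.

B: Would anything work the other way?

A: The forecaster thought the carbonyl next to C2 would activate that carbon. Its low-lying antibonding orbital should mix with the breaking carbon-chlorine bond. The amide hydrogen might lean toward the departing chloride, and the phenol hydroxyl group might help as well. Both contacts should stabilise the growing negative charge.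

B: And what would work against the step?

A: The forecaster judged that the carbonyl on the acylmethyl arm would reduce the nucleophilicity of N8. The groups on N8 should also hinder close approach to C2. Contacts in the reactants might have to reorganise, and that should add to the barrier.

B: What would the geometry look like, with all that balanced into one estimate?

A: The forecaster expected a late transition state with much chloride character on the leaving atom. C2-Cl1 should be strongly stretched. N8-C2 should stay longer than in the product. The activated carbon and the groups on N8 should keep it a little longer than in unhindered cases.

B: Now the calculation. What is the class of the step as drawn?

A: The change drawn is an SN2 attack on an alkyl halide by a tertiary amine.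

B: And what produced the numbers?

A: The neural network potential OrbMol v2 provided both energies and geometries. Gas-phase electronic energy is meant, measured from the partners' complex, save where noted.

B: How large is the barrier?

A: The step has a barrier that comes to 30.0 kcal/mol. The blind guess of 23.0 kcal/mol for the barrier came out 7.0 kcal/mol too low. A single initial conformer lies behind the barrier.

B: How far have the two bonds changed at the saddle point?

A: GFN2-xTB provided both the charges and the Wiberg bond orders. The computation gives a bond order of 0.40 for N8-C2 in the transition state and a bond order of 0.45 for C2-Cl1.

B: And the lengths of the forming bond?

A: The optimised structures give N8-C2 of length 1.51 Å at the product end and N8-C2 at 2.01 Å at the saddle. The guess of 2.00 Å for N8-C2 was 0.01 Å too short.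

B: And the breaking bond?

A: Here the calculation returns C2-Cl1 measuring 1.79 Å in the path's first minimum and C2-Cl1 at 2.36 Å at the saddle point. The guess of 2.38 Å for C2-Cl1 was 0.02 Å too long. The potential approximates ωB97M-V/def2-TZVPD.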